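`Brc1ccc([S@:6]([S:1][CH3:3])=[O:8])cc1>>[CH2:3]=[S:1].Brc1ccc([S:6][OH:8])cc1`

`c1cc([S@@:6]([S:1][CH3:3])=[O:8])ccn1>>[CH2:3]=[S:1].c1cc([S:6][OH:8])ccn1`

The pair shown is made of two reactions of a single class: from left to right as drawn, a syn elimination of a thiosulfinate over five centres, giving a thiocarbonyl compound and a sulfenic acid each time.

The 4-bromophenyl member and the 4-pyridyl member have the same reacting atoms: S1, C3, H3, S6 and O8. The left-hand side of each holds one molecule, a thiosulfinate. In it S1 bears the methyl carbon C3, with H3 among its hydrogens, and S1 is bonded to S6, which carries O8 as a doubly bonded oxygen. The right-hand side of each holds two molecules: the thiocarbonyl compound, which contains C3 and S1, and a sulfenic acid, in which S6 is bonded to O8 and O8 bears the former H3. The right-hand side has the H3-O8 bond, which the left-hand side lacks. The H3-C3 and S1-S6 bonds are gone, C3-S1 rises to a double bond, and S6-O8 drops to a single bond. The one group that is changed stands on S6. It is a 4-bromophenyl group in the 4-bromophenyl member, with bromine on the ring carbon opposite the carbon bonded to S6, and a 4-pyridyl group in the 4-pyridyl member, with nitrogen as the ring atom at that opposite position. On the left-hand side this group sits directly on S6, next to S1 and O8. On the right-hand side it sits on S6 of the sulfenic acid, next to O8, and the thiocarbonyl compound holds no part of it. On both sides the bromine or ring nitrogen lies further off.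

The four reaction energies are electronic energies, computed for the gas phase; lower means further towards the negative; at 1.0 kcal/mol or less apart, two reaction energies are too close to call; the four numbers rest on the structures optimised at B3LYP-D3(BJ)/def2-SVP; for both members the reaction energy is taken between the separate, relaxed molecules of the two sides, right-hand side less left-hand side.

The 4-bromophenyl member's reaction energy at B3LYP/def2-SVP amounts to 13.8 kcal/mol, the 4-pyridyl member's to 11.9 kcal/mol, so that the 4-pyridyl member lies 1.9 kcal/mol lower.

At B3LYP-D3(BJ)/def2-SVP the reaction energy of the 4-bromophenyl member is 20.7 kcal/mol and that of the 4-pyridyl member 18.7 kcal/mol; the 4-pyridyl member's reaction energy is the lower of the two, by 2.0 kcal/mol.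

On paper, the 4-pyridyl member's reaction forwards and the 4-bromophenyl member's backwards add up to an exchange, whose energy is the 4-pyridyl member's reaction energy less the 4-bromophenyl member's.

The step from B3LYP/def2-SVP to B3LYP-D3(BJ)/def2-SVP changes the reaction energy of the 4-bromophenyl member by +6.9 kcal/mol and that of the 4-pyridyl member by +6.8 kcal/mol; that takes the difference from -1.9 kcal/mol to -2.0 kcal/mol: a change of 0.1 kcal/mol.

In this class, where 64 pairs of 51 reactions are counted, by size, reaction energies shift by 6.9 kcal/mol in the median and differences change by 0.6 kcal/mol; eight in ten differences change by no more than 1.0 kcal/mol; a lower member can be named at B3LYP/def2-SVP in 53 pairs: at B3LYP-D3(BJ)/def2-SVP the same member is lower in 49, the other in none, and the call is too close in 4; that count includes this pair.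

If a further pair from the class is to be judged, the difference at B3LYP/def2-SVP serves as the estimate at B3LYP-D3(BJ)/def2-SVP, to within 1.0 kcal/mol eight times out of ten; in 49 of the 53 ranked pairs the lower member stays the same; for a single reaction energy the median shift is 6.9 kcal/mol, two times the difference's 0.6 kcal/mol or more; agreement between the two settings is counted; the accuracy of either level is a separate matter.

The rule, applied to this pair, misses by 0.1 kcal/mol, within the 1.0 kcal/mol allowed; the ranking is the same both times: the 4-pyridyl member lies lower at B3LYP/def2-SVP and at B3LYP-D3(BJ)/def2-SVP.

How often such an estimate holds was counted on some computed cases of the class; for further cases it may hold less often.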